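What did the forecaster have to go on? It had the two drawn structures, the bonds that change, the method and the medium. It had no energy, no length and no bond order from the calculation.

The reactant `[H]/N=[C:8]1/C[C:7](C)=[N:5]/[C:6]1=N/[H]` is a five-membered ring holding one nitrogen, N5. Two imine groups stand outside the ring, one on C6 and one on C8, and C7 bears a methyl group and is drawn with a double bond to N5. The product `[H]/N=[C:8]1/C[C:7]1(C)[N:5]=[C:6]=N` keeps C8 and C7 in a three-membered ring, while N5 and C6 now lie in a chain outside it. The bond C8-C7 forms and the bond C6-C8 breaks. In the drawings C7-N5 drops to a single bond and C6-N5 rises to a double bond. At the saddle point the reacting atoms C8, C7, N5 and C6 make up a ring of four atoms.

How would one reason from this alone? The forecaster pictured C8 moving across N5 from one end of a three-atom unit to the other. It reasoned that C8 would be only partly bonded at both ends on the way, and that this should cost a good deal of energy. The forecaster thought that the imine group on C8 could steady a bridged arrangement. To the forecaster the product paid for its new cumulated unit with a small ring and with lost conjugation, so it expected the product to lie above the reactant. The forecaster concluded that the transition state should therefore look like the product. It reasoned that the forming bond should then be the shorter of the two partial bonds, and that the breaking bond should be well stretched.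

What shape does the path have? In the calculation, the path has a single stage.

Where does the new bond stand at the top of the path? The optimised saddle point has C8-C7 at 1.89 Å at the transition state, and the same bond ends as C8-C7 at 1.48 Å at the product end of the path. On this distance, the blind forecast of 2.10 Å for C8-C7 at the transition state came out 0.21 Å too long.

And the bond that is given up? It starts as C6-C8 at 1.53 Å at the reactant end of the path, and the saddle point shows C6-C8 at 2.08 Å at the transition state. The forecast of 2.20 Å for C6-C8 came out 0.12 Å too long, which counts as a hit.

How high is the saddle point? A word on conventions comes beforehand: barriers are counted from the minimum at the reactant end of the path; unless something else is named they are given in electronic energy, in the gas phase, at B3LYP-D3(BJ)/def2-SVP. Single-point energies at two further methods give a barrier of 87.4 kcal/mol in electronic energy above the minimum at the reactant end of the path at M06-2X/def2-TZVP//B3LYP-D3(BJ)/def2-SVP in the gas phase and a barrier of 89.3 kcal/mol in electronic energy above the minimum at the reactant end of the path at ωB97M-V/def2-TZVP//B3LYP-D3(BJ)/def2-SVP in the gas phase. The method of the geometry itself yields a barrier of 86.6 kcal/mol in electronic energy above the minimum at the reactant end of the path at B3LYP-D3(BJ)/def2-SVP in the gas phase. For this height, the blind forecast of 42.0 kcal/mol for the barrier in electronic energy above the minimum at the reactant end of the path at B3LYP-D3(BJ)/def2-SVP in the gas phase came out 44.6 kcal/mol too low.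

Where does the product end lie? The computed path closes with a reaction energy in electronic energy between the minima at the two ends of the path at B3LYP-D3(BJ)/def2-SVP in the gas phase that comes to 38.6 kcal/mol.

How far have the bonds come at the saddle point? Here charges are IAO charges and bond orders are Wiberg bond orders in the IAO basis. By that count C8-C7 has made 48% of its change in bond order at the transition state, and C6-C8 has made 66% of its change in bond order. The two bonds that only change their order show a C6-N5 bond order of 1.52 and a C7-N5 bond order of 1.20. Over the pair, on average the two forming and breaking bonds stand at 57% of their change in bond order. Concerning the place of the saddle point on the path, the blind forecast that the transition state would be late does not hold: the saddle point is central.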